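In `CCO[CH:1]=[O:3]` the carbon C1 carries three neighbours: the hydrogen H1, the doubly bonded oxygen O3, and the oxygen of the ethoxy group. The ethyl chain lies beyond that second oxygen and takes no part in the change. In the product `CC[O+]=[C-:1][OH:3]` the hydrogen stands on O3, and C1 is drawn with a negative formal charge next to an ethoxy oxygen drawn with a positive one. Two bonds to hydrogen are therefore involved. C1-H1 breaks, and O3-H1 forms. Between the same two heavy atoms, C1-O3 drops to a single bond; the bond from C1 to the ethoxy oxygen rises to a double bond as drawn. The hydrogen moves from one atom to its direct neighbour, so at the saddle point the reacting atoms C1, O3 and H1 form a ring of three atoms.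

The saddle point and the minima on both sides were optimised at B3LYP-D3(BJ)/def2-SVP; every other level enters as a single point on these geometries. How high is the barrier for this shift of hydrogen, and how does the number depend on the level at which it is evaluated? How does the energy of the product minimum compare with that of the ester? On the convention, what follows is electronic energy at B3LYP-D3(BJ)/def2-SVP in the gas phase wherever nothing else is named, with each barrier counted from the minimum at the reactant end of the path.

For the climb to the saddle point, the geometry's own level yields an 80.6 kcal/mol barrier in electronic energy above the minimum at the reactant end of the path at B3LYP-D3(BJ)/def2-SVP in the gas phase. The single point with the dispersion term left out returns an 80.5 kcal/mol barrier in electronic energy above the minimum at the reactant end of the path at B3LYP/def2-SVP//B3LYP-D3(BJ)/def2-SVP in the gas phase. The remaining single point comes out as a 78.2 kcal/mol barrier in electronic energy above the minimum at the reactant end of the path at ωB97M-V/def2-TZVP//B3LYP-D3(BJ)/def2-SVP in the gas phase.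

Next come the reaction energies, in the same order of levels. The calculation finds a reaction energy of 46.5 kcal/mol in electronic energy between the minima at the two ends of the path at B3LYP-D3(BJ)/def2-SVP in the gas phase. Then comes a reaction energy of 46.4 kcal/mol in electronic energy between the minima at the two ends of the path at B3LYP/def2-SVP//B3LYP-D3(BJ)/def2-SVP in the gas phase. The third entry is a reaction energy of 42.4 kcal/mol in electronic energy between the minima at the two ends of the path at ωB97M-V/def2-TZVP//B3LYP-D3(BJ)/def2-SVP in the gas phase.

The shifts of the barrier against the geometry's own level remain. As for the dispersion term, at B3LYP-D3(BJ)/def2-SVP, in electronic energy, the D3(BJ) dispersion term moves the barrier, counted from the minimum at the reactant end of the path, by 0.1 kcal/mol, which counts as about the same. Going from B3LYP-D3(BJ)/def2-SVP to ωB97M-V/def2-TZVP//B3LYP-D3(BJ)/def2-SVP, in electronic energy in the gas phase, lowers the barrier, counted from the minimum at the reactant end of the path, by 2.4 kcal/mol.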